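`C=C(C)[c:6]1o[n:5][c:8](C)[n:3]1`

The forming bond closes a ring of three atoms at the saddle point: C6, N5 and the oxygen that joins them. The starting material `C=C(C)[c:6]1o[n:5][c:8](C)[n:3]1` is a five-membered ring made of one oxygen, two nitrogens and two carbons. C6 carries an isopropenyl group, and C8 carries a methyl group. In that ring C6 and N5 both sit next to the oxygen and have no bond to each other. In the product `C=C(C)[C:6]12O[N:5]1[C:8](C)=[N:3]2` the new bond C6-N5 forms. C6, N5 and the oxygen are then all bonded to one another, and C6 holds four single bonds. The drawing also moves a double bond inside the ring: C6-N3 and C8-N5 drop to single bonds, and C8-N3 rises to a double bond. The isopropenyl group and the methyl group are drawn the same on both sides.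

What does it cost to pinch a flat five-membered ring together like this? How high is the barrier, and how much does the number move when the same structures are scored by another method? A word on conventions comes before the energies: unless something else is named, an energy here is an electronic energy at B3LYP-D3(BJ)/def2-SVP in the gas phase, and a barrier is counted from the minimum at the reactant end of the path. For the climb from the starting ring to the saddle point, the calculation gives an 89.4 kcal/mol barrier in electronic energy above the minimum at the reactant end of the path at B3LYP-D3(BJ)/def2-SVP in the gas phase. For the product end of the path it gives a reaction energy of 78.6 kcal/mol in electronic energy between the minima at the two ends of the path at B3LYP-D3(BJ)/def2-SVP in the gas phase.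

The nearest relative of this method is the same functional with its dispersion term left off. Scored that way, the calculation gives an 89.5 kcal/mol barrier in electronic energy above the minimum at the reactant end of the path at B3LYP/def2-SVP//B3LYP-D3(BJ)/def2-SVP in the gas phase. On that term the calculation finds that at B3LYP-D3(BJ)/def2-SVP, in electronic energy, the D3(BJ) dispersion term moves the barrier, counted from the minimum at the reactant end of the path, by 0.1 kcal/mol, which counts as about the same.

Next comes a different functional with a different basis set. There the calculation gives an 85.0 kcal/mol barrier in electronic energy above the minimum at the reactant end of the path at ωB97M-V/def2-TZVP//B3LYP-D3(BJ)/def2-SVP in the gas phase, and for the product end a reaction energy of 73.1 kcal/mol in electronic energy between the minima at the two ends of the path at ωB97M-V/def2-TZVP//B3LYP-D3(BJ)/def2-SVP in the gas phase. Set against the method that found the structures, going from B3LYP-D3(BJ)/def2-SVP to ωB97M-V/def2-TZVP//B3LYP-D3(BJ)/def2-SVP, in electronic energy in the gas phase, lowers the barrier, counted from the minimum at the reactant end of the path, by 4.4 kcal/mol.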